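`C1C[N+:2]([O-:1])=[CH:4]C1.C/[CH:3]=[CH:7]/CO>>C[C@H:3]1[O:1][N:2]2CCC[C@H:4]2[C@@H:7]1CO`

`C1C[N+:2]([O-:1])=[CH:4]C1.CO/[CH:7]=[CH:3]/C>>CO[C@H:7]1[C@@H:4]2CCC[N:2]2[O:1][C@@H:3]1C`

The pair shown is made of two reactions of a single class: each time, from left to right as drawn, a 1,3-dipolar cycloaddition of a nitrone to an alkene.

Both reactions have the same nitrone on the left-hand side, a five-membered ring of N2, C4 and three methylene carbons, with O1 bonded to N2 and a double bond between N2 and C4; N2 bears a formal positive charge and O1 a formal negative one. Its partner on that side is an alkene with a double bond C7-C3 and a methyl group on C3. The right-hand side of each reaction is a single bicyclic molecule: a new five-membered ring of O1, N2, C4, C7 and C3 shares the C4-N2 bond with the ring of the nitrone. The right-hand side has two new bonds, C4-C7 and O1-C3; C4-N2 drops to a single bond, C7-C3 drops to a single bond, and the formal charges are gone. The changed group stands on C7, an atom whose bonds change, on both sides of each reaction. In the hydroxymethyl member it is the hydroxymethyl group, attached through its methylene carbon, with the hydroxyl oxygen two bonds from C7. In the methoxy member it is the methoxy group, attached through its oxygen, with the methyl carbon two bonds from C7.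

Neither the kind of energy nor the medium changes: each number is an electronic reaction energy in the gas phase; the four numbers rest on the structures optimised at B3LYP-D3(BJ)/def2-SVP; a difference of 1.0 kcal/mol or less is too close to call; above that, the lower reaction energy is the more negative or less positive one; either member's reaction energy is a difference between the separate, relaxed molecules of the two sides: right-hand side less left-hand side.

At B3LYP-D3(BJ)/def2-SVP the hydroxymethyl member shows a reaction energy of -32.7 kcal/mol, the methoxy member one of -25.1 kcal/mol; the difference comes to 7.6 kcal/mol, and the lower value belongs to the hydroxymethyl member.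

The reaction energies at B3LYP-D3(BJ)/def2-TZVP are -24.4 kcal/mol (the hydroxymethyl member) and -18.8 kcal/mol (the methoxy member); the two differ by 5.6 kcal/mol, with the hydroxymethyl member the lower.

Subtracting the hydroxymethyl member's reaction energy from the methoxy member's gives the energy of a formal exchange: the methoxy member's reaction forwards, the hydroxymethyl member's backwards.

Putting B3LYP-D3(BJ)/def2-TZVP in place of B3LYP-D3(BJ)/def2-SVP shifts the hydroxymethyl member's reaction energy by +8.3 kcal/mol and the methoxy member's by +6.3 kcal/mol; the difference was +7.6 kcal/mol and becomes +5.6 kcal/mol: a change of 2.0 kcal/mol.

For 542 counted pairs from 654 reactions of the class, by size, reaction energies shift by 7.4 kcal/mol in the median and differences change by 0.6 kcal/mol; eight in ten differences change by no more than 1.2 kcal/mol; of 389 pairs with a lower member at B3LYP-D3(BJ)/def2-SVP, that member is still the lower at B3LYP-D3(BJ)/def2-TZVP in 358, the other one in none, and the call is too close in 31; this pair is one of the pairs counted for the class.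

For a pair of the class that was not counted, the difference at B3LYP-D3(BJ)/def2-SVP serves as the estimate at B3LYP-D3(BJ)/def2-TZVP, to within 1.2 kcal/mol eight times out of ten; the lower member stays the lower in 358 of 389 pairs that can be ranked; for a single reaction energy the median shift is 7.4 kcal/mol: at least twice a difference's 0.6 kcal/mol; the 1.2 kcal/mol reflects how the differences scatter, not how accurate either level is.

The rule, applied to this pair, misses by 2.0 kcal/mol, outside the 1.2 kcal/mol allowed; at B3LYP-D3(BJ)/def2-SVP as at B3LYP-D3(BJ)/def2-TZVP, the lower reaction energy belongs to the hydroxymethyl member.

How often such an estimate holds was counted on some computed cases of the class; for further cases it may hold less often.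

With the geometries unchanged, a better level, ωB97M-V/def2-TZVP, gives reaction energies of -36.5 kcal/mol for the hydroxymethyl member and -30.7 kcal/mol for the methoxy member.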